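The reactant `C1NN=[N:2][CH2:4][CH2:9]1` is a six-membered ring as drawn. Three nitrogen atoms stand in a row in it, two of them joined by a double bond, and three methylene carbons complete it. N2 is one end of that double bond. Its neighbour on the carbon side is C4, a methylene carbon that bears H4, and next to C4 sits C9, a second methylene carbon whose other neighbour is the carbon attached to the amine nitrogen. The product `C(NN=[N+:2]=[CH-:4])[CH3:9]` is an open chain. In it C4 stands at the terminus with a formal negative charge, N2 carries a formal positive charge, and C9 has become the methyl end of an ethyl group on the amine nitrogen.

Reading from one drawing to the other, C4-C9 breaks, which opens the ring. C4-H4 breaks and C9-H4 forms, so the hydrogen moves from one carbon to its neighbour in the same step. C4-N2, drawn single in the reactant, rises to a double bond. At the saddle point the reacting atoms form a ring of three atoms. The saddle point and the minima on both sides of it were optimised at B3LYP-D3(BJ)/def2-SVP, and every other level treated below is a single point on those structures.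

Two questions remain open. How high is the barrier of this step at each of the three levels? How much does the number move when the level is changed while the structures stay as they are?

A convention is needed for what comes next: unless something else is named, an energy here is an electronic energy at B3LYP-D3(BJ)/def2-SVP in the gas phase, and a barrier is counted from the minimum at the reactant end of the path. For the climb to the saddle point, the barrier in electronic energy above the minimum at the reactant end of the path in the gas phase, always with the saddle point and the minima on both sides as optimised at B3LYP-D3(BJ)/def2-SVP, comes to 75.4 kcal/mol at B3LYP-D3(BJ)/def2-SVP, 81.5 kcal/mol at M06-2X/def2-TZVP and 81.7 kcal/mol at ωB97M-V/def2-TZVP.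

The reaction energies come in the same order of levels. The geometry's own level yields a reaction energy in electronic energy between the minima at the two ends of the path at B3LYP-D3(BJ)/def2-SVP in the gas phase that comes to 44.6 kcal/mol. The next level gives a reaction energy in electronic energy between the minima at the two ends of the path at M06-2X/def2-TZVP//B3LYP-D3(BJ)/def2-SVP in the gas phase that comes to 48.8 kcal/mol. The third returns a reaction energy in electronic energy between the minima at the two ends of the path at ωB97M-V/def2-TZVP//B3LYP-D3(BJ)/def2-SVP in the gas phase that comes to 50.9 kcal/mol.

There remain the shifts of the barrier against the geometry's own level. For the second level in the series, in electronic energy in the gas phase, the change from B3LYP-D3(BJ)/def2-SVP to M06-2X/def2-TZVP//B3LYP-D3(BJ)/def2-SVP raises the barrier, counted from the minimum at the reactant end of the path, by 6.1 kcal/mol. For the third, in electronic energy in the gas phase, the change from B3LYP-D3(BJ)/def2-SVP to ωB97M-V/def2-TZVP//B3LYP-D3(BJ)/def2-SVP raises the barrier, counted from the minimum at the reactant end of the path, by 6.4 kcal/mol.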